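`C[C:2](C)([NH2:1])[C@@H:9](N)[C:3](=O)O`

Let's start with what is on the board, and take it slowly. C2 carries two methyl groups and the amino group N1, and its fourth bond goes to C9. C9 carries a hydrogen, a second amino group and the carboxyl carbon C3, and it is drawn with a defined configuration. N1 reaches C3 through C2 and C9. Here is the reaction we want to think through: `C[C:2](C)([NH2:1])[C@@H:9](N)[C:3](=O)O>>C[C:2](C)=[CH:9]N.O=[C:3](O)[NH2:1]`.

Now we read the right-hand side against the left. N1 has left C2 and sits on C3. C3-N1 forms, C9-C3 breaks, C2-N1 breaks, and C2-C9 rises to a double bond. C3 keeps both of its oxygens. The two methyl groups stay on C2, and the second amino group stays on C9. N1 still has its two hydrogens and C9 still has its one, so no hydrogen changes its atom. At the transition state N1, C2, C9 and C3 form a ring of four atoms.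

What should we expect from the structures alone? The forecaster reasoned that the carboxyl carbon C3 would be electrophilic and that the lone pair of N1 would add to it as the natural first motion. The forecaster expected C3-N1 to change before C9-C3. The forecaster pictured two stages on the way: an addition-like stage and then a fragmentation stage, with a single saddle between the ends. The forecaster argued that a transition state of four centres that cut a carbon-carbon bond and a carbon-nitrogen bond in one pass would be costly in energy. The forecaster concluded that this heavy bond breaking would dominate the energy, and that the transition state should sit around the middle of the path.

We leave all that on the board and walk the path from the reactant end. What follows is electronic energy at B3LYP-D3(BJ)/def2-SVP in the gas phase wherever nothing else is named, with each barrier counted from the minimum at the reactant end of the path. Bond orders are Wiberg bond orders in the IAO basis.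

Three bonds are ours to watch: C3-N1, C9-C3 and C2-N1. We stop at the near edge of the stretch in which they change and note where the atoms stand. 1% into the stretch of the path in which the bonds change, the electronic energy at B3LYP-D3(BJ)/def2-SVP in the gas phase stands at 11.3 kcal/mol above the minimum at the reactant end of the path; C3-N1 is 2.18 Å long (bond order 0.13), C9-C3 is 1.55 Å long (0.91), C2-N1 is 1.48 Å long (0.97).

Where along this stretch does the saddle point sit? The transition state lies at 66% of the stretch of the path in which the bonds change. The climb to it comes out as a barrier in electronic energy above the minimum at the reactant end of the path at B3LYP-D3(BJ)/def2-SVP in the gas phase that comes to 55.9 kcal/mol. Beside it we write a barrier in electronic energy above the minimum at the reactant end of the path at ωB97M-V/def2-TZVP//B3LYP-D3(BJ)/def2-SVP in the gas phase that comes to 59.7 kcal/mol. As for the height, the blind forecast of 52.0 kcal/mol for the barrier in electronic energy above the minimum at the reactant end of the path at B3LYP-D3(BJ)/def2-SVP in the gas phase lies 3.9 kcal/mol under the calculated value.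

Do the bonds change together or one after the other? We take the bond that forms and then the two that break. For the bond that forms, C3-N1 reaches half of its change at 36% of the stretch of the path in which the bonds change. For the two bonds that break, C2-N1 reaches half of its change at 58% of that stretch, and C9-C3 reaches half of its change at 71% of that stretch. The calculation also compares the new bond with the one N1 gives up: along the path C2-N1 lags behind C3-N1. On the sequence, the blind forecast that C3-N1 would change before C9-C3 along the path holds: along the path C3-N1 changes before C9-C3. Then the shape of the path: the forecast that the path would run in two stages does not hold: along the path the bonds change in one stage.

We stay at the saddle for one further look. At the transition state, C3-N1 is further along than C9-C3, and at the transition state, C2-N1 is further along than C9-C3. The blind forecast that the transition state would be central holds: judged by how far the bond changes have come, the transition state is central.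

What do our three bonds look like where the stretch runs out? 100% into the stretch of the path in which the bonds change, the electronic energy at B3LYP-D3(BJ)/def2-SVP in the gas phase stands at 25.8 kcal/mol above the minimum at the reactant end of the path; C3-N1 is 1.40 Å long (bond order 1.09), C9-C3 is 2.38 Å long (0.05), C2-N1 is 2.50 Å long (0.01). At 100% of that stretch the path is not yet at its end: the energy there lies 37.5 kcal/mol above the minimum at the product end of the path. The calculation gives a reaction energy of -11.7 kcal/mol in electronic energy between the minima at the two ends of the path at B3LYP-D3(BJ)/def2-SVP in the gas phase.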